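Student: In this rearrangement, which bond changes first, where does the transition state lie, and how high is the climb?

Start with the reactant as drawn, `C[C@:6](c1ccoc1)([CH2:1][CH:9]=[CH2:2])[CH:3]=[CH2:8]`. C6 is a quaternary carbon. It carries a methyl group, a furan ring joined through one of its carbons, the methylene C1 and the vinyl carbon C3. C1 leads on to C9, which is double-bonded to the terminal methylene C2. C3 is double-bonded to the other terminal methylene, C8. In the product, `C/[C:6](c1ccoc1)=[CH:3]\[CH2:8][CH2:2][CH:9]=[CH2:1]`, the two former termini are joined and C6 has become an alkene carbon that still holds the methyl group and the furan ring.

The list of changes reads like this. C2-C8 forms. C1-C6 breaks. C9-C1 rises to a double bond, and C6-C3 rises to a double bond. C2-C9 drops to a single bond, and C3-C8 drops to a single bond. The reacting atoms form a ring of six atoms at the transition state, and its shape is a boat.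

What would one expect from the structures alone? The forecaster reasoned that cleaving the bond at the quaternary carbon would turn C6 into an allylic position able to delocalise onto the furan ring. It thought the methyl group would add further stabilisation there. The forecaster concluded that the breaking would be made easier and should run ahead of the bond making. The forecaster argued that the product alkene, trisubstituted and conjugated with the furan ring, would make the product more stable, so that the transition state should not come late; it expected a central one. For the barrier, the forecaster assumed that a boat array would cost more than a chair, and that the groups at the breaking bond should take some of that cost away again. It pictured one pass through one transition state.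

Now walk the path from the reactant end. Two conventions come before any number. For the energies, what follows is electronic energy at B3LYP-D3(BJ)/def2-SVP in the gas phase wherever nothing else is named, with each barrier counted from the minimum at the reactant end of the path. For the bonds, bond orders are Wiberg bond orders in the IAO basis and charges are IAO charges.

Look at the two sigma contacts near the start of the stretch: 3% into the stretch of the path in which the bonds change, the electronic energy at B3LYP-D3(BJ)/def2-SVP in the gas phase stands at 17.3 kcal/mol above the minimum at the reactant end of the path; C2-C8 is 2.78 Å long (bond order 0.02), C1-C6 is 1.73 Å long (0.85).

Next, look for the top of the profile. The calculation finds a barrier of 34.0 kcal/mol in electronic energy above the minimum at the reactant end of the path at B3LYP-D3(BJ)/def2-SVP in the gas phase. On the same geometries, a second functional yields a barrier of 44.2 kcal/mol in electronic energy above the minimum at the reactant end of the path at ωB97M-V/def2-TZVP//B3LYP-D3(BJ)/def2-SVP in the gas phase. As for the height, the blind forecast of 35.0 kcal/mol for the barrier in electronic energy above the minimum at the reactant end of the path at B3LYP-D3(BJ)/def2-SVP in the gas phase lies 1.0 kcal/mol over the calculated value and counts as a hit.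

Where on the stretch does that top lie? The blind forecast that the transition state would be central holds: judged by how far the bond changes have come, the transition state is central.

Beyond the top, watch the same two contacts again: 73% into the stretch of the path in which the bonds change, the electronic energy at B3LYP-D3(BJ)/def2-SVP in the gas phase stands at 27.3 kcal/mol above the minimum at the reactant end of the path; C2-C8 is 2.07 Å long (bond order 0.65), C1-C6 is 2.54 Å long (0.11).

That leaves your question of sequence. The blind forecast that C1-C6 would change before C2-C8 along the path holds: along the path C2-C8 lags behind C1-C6.

On the number of stages, the forecast that the path would run in one stage holds: the path has a single stage.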